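Begin with what is drawn: `ClC1C(=O)c2c(C(=O)C=1N(C[C:3]#[CH:7])C)cccc2.C(c1ccc(F)cc1)[N:1]=[N+:9]=[N-:8]>>c12ccccc2C(=O)C(Cl)=C(N(C)C[c:3]2[cH:7][n:1]([n:9][n:8]2)Cc2ccc(F)cc2)C1=O`. Read left to right, the step is a cycloaddition of an azide to a terminal alkyne that gives the 1,4-triazole. In the substrate C3 is triple-bonded to C7, and C7 bears the hydrogen. A methylene group joins C3 to a nitrogen that also bears a methyl group and a ring with chlorine and two carbonyl groups. In the fluorobenzyl azide the chain runs N1, N9, N8, and N1 is bonded to the benzylic methylene group. In the product C3, C7, N1, N9 and N8 make up the triazole ring, and C7-N1 and C3-N8 are the new bonds.

What has to be asked next? How large is the barrier, and how long are the new bonds at the saddle point? The forecaster saw the drawings, the bonds that change, the method and what was asked, but no number. The forecaster reasoned that the amine nitrogen is tied up with its ring and stands behind a methylene group, and that the alkyne should get no real activation. The forecaster judged that the benzyl group on the azide should be close to electronically neutral. The forecaster expected the barrier to resemble that of a simple alkyl azide with a simple alkyl alkyne. The forecaster argued that bending both partners should be the main cost. The forecaster reasoned that contact between the ring and the azide would be partly lost at the transition state, and that this loss would raise the barrier. The forecaster reasoned that the bond to the substituted azide nitrogen should be the shorter of the new bonds. That bond would be C7-N1, with C3-N8 expected to be the longer.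

Energies and coordinates were obtained with a neural network potential named OrbMol v2. The potential was trained to match ωB97M-V with def2-TZVPD. A small network taught on like steps at the potential's target DFT level corrected both geometries and energies. Values are gas-phase electronic energy, counted from the complex of both partners. How large is the barrier, then? The calculation yields a barrier of 22.7 kcal/mol. The blind forecast of 23.0 kcal/mol for the barrier proved 0.3 kcal/mol too high. The barrier is counted from a single arrangement and conformer of the partners, and a lower one may exist.

What separates the two sides in energy? The step has a -73.2 kcal/mol reaction energy from one end of the path to the other. And how close do the atoms of the new bonds come in the product? The product structure has C7-N1 of length 1.35 Å in the path's last minimum and a C3-N8 distance of 1.36 Å at the product end of the path.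

How far have the bonds changed at the saddle point? The charges and the Wiberg bond orders were taken from GFN2-xTB. The calculation returns a bond order of 0.26 for C7-N1 in the transition structure and a bond order of 0.26 for C3-N8. The alkyne carbons carry a bond order of 2.59 for C7-C3. The azide nitrogens carry a bond order of 1.48 for N1-N9 and a bond order of 2.07 for N9-N8.

And the distances between the reacting atoms? The optimised structure has C7-N1 measuring 2.12 Å in the transition state. The guess of 2.10 Å for C7-N1 was 0.02 Å too short. The other new bond shows C3-N8 measuring 2.17 Å in the transition state. The guess of 2.26 Å for C3-N8 came out 0.09 Å too long.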